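`CC(C)/[CH:2]=[S+:6]/[O-:3].NC(=O)[CH:8]=[CH2:4]`

How far have the bonds come at the saddle point of this step, and where does that stand among steps of its kind?

Let us start from the ring of reacting atoms at the saddle point, five atoms in all: C2, S6, O3, C8 and C4, taken from the reaction as drawn, `CC(C)/[CH:2]=[S+:6]/[O-:3].NC(=O)[CH:8]=[CH2:4]>>CC(C)[C@H:2]1[S:6][O:3][C@H:8](C(N)=O)[CH2:4]1`.

The step drawn here, read from left to right, is a 1,3-dipolar cycloaddition of a sulfine (a thiocarbonyl oxide) to an alkene.

Take the two partners one at a time. The sulfine is `CC(C)/[CH:2]=[S+:6]/[O-:3]`. Its reacting chain runs C2, S6, O3. C2 is joined to S6 by a double bond, S6 carries the formal positive charge, and O3, singly bonded to S6, carries the formal negative charge. C2 bears one hydrogen and an isopropyl group, attached through the branching carbon of that group.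

The alkene is `[CH2:4]=[CH:8]C(N)=O`. Its double bond joins C4 and C8. C4 is a methylene end, with two hydrogens and no other group. C8 bears one hydrogen and a primary amide group, bonded through the carbonyl carbon of the amide. The nitrogen and the oxygen of that amide stand outside the ring of reacting atoms.

Now the bonds. Two bonds form: C2-C4 joins the carbon of the sulfine to the methylene end of the alkene, and O3-C8 joins the oxygen of the sulfine to the carbon that bears the amide group. C2-S6 drops to a single bond, and C4-C8 drops to a single bond. S6-O3 is drawn as a single bond on both sides of the arrow.

The product is `CC(C)[C@@H:2]1[CH2:4][C@@H:8](C(N)=O)[O:3][S:6]1`. The formal charges on S6 and O3 are gone from this drawing. S6 keeps both its neighbours, C2 and O3, and the ends of that chain are now tied through C4 and C8, so a ring closes. The groups stay on the atoms that carried them: the isopropyl group on C2 and the amide group on C8, with the methylene carbon C4 standing between these two ring carbons. C2 and C8 are both drawn as stereocentres. The shape at the saddle point is exo, with the carbonyl group of the amide s-cis to the C4-C8 double bond.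

Counted from the complex of the two partners, the energies are electronic, at B3LYP-D3(BJ)/def2-SVP in the gas phase; how far a bond has come is measured by the share made of its change in Wiberg bond order from end to end of the path.

14.0 kcal/mol up to the saddle point, -36.8 kcal/mol from end to end of the path.

The saddle point has C2-C4 at 2.08 Å (bond order 0.46) and O3-C8 at 2.28 Å (bond order 0.27).

There the two forming bonds have come 37% of their way on the mean; in its class, 299 steps computed alike, the median is 37% and eight of ten lie between 33% and 39%: this step lies inside that span.

Halved at the median of their reaction energies, -30.6 kcal/mol, these steps show a median of 36% at the saddle points of the more downhill half and of 38% in the other half: in this class the bonds have come less far at the saddle points of the more downhill steps; this step is of the more downhill half.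

Its class beside two others computed alike, in the order of their median reaction energies; each gives that median and the median of how far the bonds have come at the saddle points: a 1,3-dipolar cycloaddition of a nitrile sulfide to an alkene, 410 steps: -33.6 kcal/mol, 27%; this step's class, 299 steps: -30.6 kcal/mol, 37%; an electrocyclic ring opening of a cyclobutene, 210 steps: -9.5 kcal/mol, 45%.

Within 4 points of the median of this step's class: there lie eight of ten or more of its steps, and so much a next step of the class has to allow for; less far the more downhill that next step is. The def2-SVP basis is too small for the bonds of oxidised sulfur. With the geometries unchanged, a better level, ωB97M-V/def2-TZVP, gives this step a barrier of 22.1 kcal/mol and a reaction energy of -30.6 kcal/mol. At ωB97M-V/def2-TZVP the median reaction energy for this step's class would be about -27 kcal/mol in place of -30.6 kcal/mol. At ωB97M-V/def2-TZVP the median reaction energy for the 1,3-dipolar cycloaddition of a nitrile sulfide to an alkene would be about -44 kcal/mol in place of -33.6 kcal/mol.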